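`O=[C:8]1[O:3][C@@H:9]2[CH:2]=[CH:7][C@@:6]1(C(F)(F)F)[C:1](CO)=[CH:11]2`

A trifluoromethyl group sits on C6 and a hydroxymethyl group on the neighbouring alkene carbon C1 in the reactant of the reaction `O=[C:8]1[O:3][C@@H:9]2[CH:2]=[CH:7][C@@:6]1(C(F)(F)F)[C:1](CO)=[CH:11]2>>O=[C:8]=[O:3].OC[c:1]1[c:6](C(F)(F)F)[cH:7][cH:2][cH:9][cH:11]1`. The step drawn here, read from left to right, is a retro-Diels-Alder loss of carbon dioxide from the bicyclic adduct of a 2-pyrone and an alkyne.

In the reactant, C6 and C9 are the two bridgehead carbons, and three bridges of two atoms link them: C8 and O3, C7 and C2, C1 and C11. Every ring of this bicyclic skeleton has six members. C8 is the carbon of a cyclic ester group: it carries the carbonyl oxygen and is bonded to C6 and to the ring oxygen O3, and O3 is bonded to C9. C9 bears one hydrogen atom. C7 and C2 are joined by a double bond and carry one hydrogen atom each. C1 and C11 are also joined by a double bond, and C11 carries one hydrogen atom.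

Two molecules stand on the product side. One is carbon dioxide, made up of C8, O3 and the carbonyl oxygen. The other is a benzyl alcohol whose benzene ring consists of C1, C6, C7, C2, C9 and C11, with the trifluoromethyl group on the ring carbon next to the one bearing the hydroxymethyl group.

C6-C8 breaks and C9-O3 breaks, and the drawing shows no new bond between two atoms that were unbonded in the reactant. O3-C8 rises to a double bond. C6-C7, C6-C1, C2-C9 and C9-C11, all single in the reactant, gain double-bond character as bonds of the benzene ring.

The two levels differ in how the energy is computed, not in the structures: the geometries are those of B3LYP-D3(BJ)/def2-SVP; electronic energies in the gas phase are used throughout; each reaction energy is taken between the separate, relaxed molecules of the two sides. For this step the calculation gives a reaction energy of -49.0 kcal/mol at B3LYP-D3(BJ)/def2-SVP and of -55.4 kcal/mol at B3LYP-D3(BJ)/def2-TZVP: a shift of -6.4 kcal/mol. Over 367 counted steps of this class, the median shift is -5.2 kcal/mol, with eight of ten between -6.1 kcal/mol and -4.8 kcal/mol; among those counted, this step lies under that span. As to a further step of the class, its reaction energy at B3LYP-D3(BJ)/def2-SVP less 5.2 kcal/mol stands for the one at B3LYP-D3(BJ)/def2-TZVP; 0.9 kcal/mol is the margin (how far that span reaches from its median); the margin is on the shift between the two levels alone, not on how accurate either level is. Applied to this step, the rule turns -49.0 kcal/mol into -54.2 kcal/mol (less 5.2 kcal/mol), where B3LYP-D3(BJ)/def2-TZVP gives -55.4 kcal/mol, 1.2 kcal/mol away, outside the margin. On the same geometries the more reliable ωB97M-V/def2-TZVP gives this step a reaction energy of -45.3 kcal/mol.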